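Put yourself where the forecaster stood. It could see the structures, the bonds that change, the level and the medium, and it could see no number of the calculation. Here is the step: `[C@H]1([N:1](CCC[CH2:7][Br:2])CCc2c(C)c3ccc(Cl)c(c3n12)C)C>>c1(c2CC[N+:1]3(CCC[CH2:7]3)[C@@H](C)n2c2c(c(Cl)ccc21)C)C.[Br-:2]`. What happens here is a displacement of bromide by an amine of the same chain, which closes a ring. Read the drawing with me. N1 carries a four-carbon chain, and the terminal carbon of that chain, C7, bears Br2. N1-C7 forms and C7-Br2 breaks. The product has a new five-membered ring. Its nitrogen bears a formal positive charge, and bromide stands apart as the anion.

What would you have reasoned from that? The forecaster reasoned that two neutral groups becoming an ion pair should be costly, with only their mutual attraction to stabilise the charges. It expected the good bromide leaving group and its fairly weak bond to carbon to lower the barrier. The tether should help by holding the nucleophile near the electrophilic carbon. Freezing rotors in the chain should cost some free energy. The forecaster assumed that the short tether would bend the approach at C7 and raise the barrier. The aminal-type carbon next to N1 should reduce the nucleophilicity of that nitrogen somewhat. The forecaster concluded that the barrier should sit under that of an untethered amine and methyl halide pair. And the geometry? The forecaster reasoned that separating charge should stretch C7-Br2 beyond its normal length. It expected N1-C7 to remain longer than its final length.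

Now for the calculation. The source of both energies and geometries is the neural network potential OrbMol v2. Gas-phase free energy (Grimme's treatment of low modes, 298 K, 1 atm) is meant, counted from the minimum at the start of the path, unless noted. Take the overall balance of the step, which is a reaction energy that comes to 2.1 kcal/mol from start to end of the path, the products staying together as an ion pair. How high is the climb? For the climb, the computation returns a barrier that comes to 27.8 kcal/mol. The blind forecast of 25.0 kcal/mol for the barrier lies 2.8 kcal/mol under the calculated value. One starting conformer stands behind the barrier.

Next, look at the saddle point itself. GFN2-xTB gave the bond orders, of Wiberg's kind. The saddle point carries N1-C7 with a bond order of 0.36 at the transition state, beside C7-Br2 with a bond order of 0.52. What about the bond to bromine? The reactant has C7-Br2 of length 1.95 Å at the start of the path, and the optimised saddle point has C7-Br2 at 2.54 Å at the saddle point. The guess of 2.55 Å for C7-Br2 is 0.01 Å longer than the calculated value. And the bond to nitrogen? The product has N1-C7 measuring 1.51 Å at the product end, and the saddle point shows N1-C7 of length 1.98 Å in the transition structure. The guess of 2.05 Å for N1-C7 is 0.07 Å longer than the calculated value. The potential approximates ωB97M-V/def2-TZVPD. The uphill reaction energy belongs to the gas phase. A polar solvent stabilises the ammonium and bromide ions, and there such a ring closure runs downhill.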